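Let us put the step on the board: `Br[C:1]([CH:4]=[CH2:7])=[CH2:9].CCC(=O)/[CH:8]=[CH:2]\C>>CCC(=O)[C@@H:8]1[CH2:9][C:1](Br)=[CH:4][CH2:7][C@@H:2]1C`. Partner A is `[CH2:7]=[CH:4][C:1](=[CH2:9])Br`, which bears C1, C4, C7 and C9, and partner B is `C/[CH:2]=[CH:8]\C(=O)CC`, which bears C2 and C8. Reading the drawing, partner A carries a bromine on C1, an inner carbon of its chain of four, and has methylene ends at C7 and C9. Partner B carries the propanoyl group on C8 and a methyl group on C2. The step drawn here, read from left to right, is a Diels-Alder reaction.

Two bonds have to form, C7-C2 and C9-C8, and they close a ring of six carbons. In that ring C4-C1 rises to a double bond, while C7-C4, C1-C9 and C2-C8 each drop to a single bond. That leaves us with several open questions. Which partner gives electrons to the other? How long are the new bonds at the saddle point, and how far has each come? How high is the climb?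

Before we answer, a word on terms: by bond order is meant the Wiberg bond order in the IAO basis, by charge the IAO charge, at B3LYP-D3(BJ)/def2-SVP. We start with the electrons and look at the frontier orbitals, where the gap from the HOMO of partner A to the LUMO of partner B at B3LYP-D3(BJ)/def2-SVP, 5.3 eV, and the gap from the HOMO of partner B to the LUMO of partner A at B3LYP-D3(BJ)/def2-SVP, 5.4 eV, are about the same. Following the charge in the computed structure, partner A has given up 0.05 e of charge at the transition state, and partner B has taken up 0.05 e of charge at the transition state.

Now for the saddle point itself, which has a single imaginary frequency of 453i cm-1. This path is the endo one, with the propanoyl group as the reference. C7-C2 at the transition state, 2.12 Å, is shorter than C9-C8, 2.42 Å. How far has each new bond come? C7-C2 has made 42% of its change in bond order at the transition state, and C9-C8 has made 29% of its change in bond order. Among the bonds between the reacting carbons, the optimised structure has a C4-C1 bond order of 1.35 and a C2-C8 bond order of 1.43.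

Where does this point lie between reactants and product? The transition state is early, and the path has a single stage.

Now we can turn to the energies: here the level is ωB97M-V/def2-TZVP//B3LYP-D3(BJ)/def2-SVP in the gas phase, energies are told in free energy (harmonic, 1 M) and a barrier is measured from the separated molecules, save where something else is named. The calculation arrives at a barrier that comes to 33.3 kcal/mol above the separated molecules, in free energy (harmonic, 1 M) at ωB97M-V/def2-TZVP//B3LYP-D3(BJ)/def2-SVP in the gas phase. And where does the step end? It closes with a reaction energy of -29.7 kcal/mol between the separate, relaxed molecules of the two sides, in free energy (harmonic, 1 M) at ωB97M-V/def2-TZVP//B3LYP-D3(BJ)/def2-SVP in the gas phase.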